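How far does a barrier for this step depend on which energy a paper quotes, and what margin should I keep for a further step of its kind?

The ring of atoms in which the bonds change has four members at the saddle point, and the reaction that contains it is this one: `C[CH3:3].[H]/N=[C:2](/C)[NH2:9]>>[H]/N=[C:2](/C)[CH2:3]C.[NH3:9]`. A class here gathers steps in which the same bonds change; in this step a carbon-carbon bond forms, a hydrogen-nitrogen bond forms, a carbon-hydrogen bond breaks and a carbon-nitrogen bond breaks; its fellow members are steps that start from two molecules, from a public data set, recomputed here. The class takes in which changing bonds share an atom and leaves out all else in a structure; in size the members go up to 10 non-hydrogen atoms.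

Let us take the molecules one at a time. One reactant is ethane, two carbons joined by a single bond. C3 is one of these carbons, and it bears three hydrogens, H3 among them. The other reactant is acetamidine. Its central carbon, C2, has three neighbours: a methyl group, a nitrogen joined by a double bond and bearing one hydrogen, and the amino nitrogen N9, joined by a single bond and bearing two hydrogens. Both reactants and both products are neutral molecules. The four reacting atoms are C2, C3, H3 and N9, and each of them belongs to two of the changing bonds. C3-H3 breaks, and N9-H3 forms. C2-N9 breaks, and C2-C3 forms. In the new imine, the imine of butanone, C2 bears an ethyl group attached through C3, and C3 bears two hydrogens, its methyl carbon and C2. N9 departs as ammonia, with H3 beside the two hydrogens of the amino group.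

One level throughout, B3LYP-D3(BJ)/def2-SVP, geometries and harmonic frequencies included; 298.15 K, ideal gases at 1 atm each; in this class two molecules meet at the saddle point; each barrier is taken from the separated molecules. From electronic to Gibbs free energy a barrier adds three changes: zero-point energy, thermal enthalpy, and entropy times minus the temperature. A correction of +8.5 kcal/mol leads from this step's barrier of 82.9 kcal/mol in electronic energy to 91.4 kcal/mol in free energy. Two molecules become one unit at the saddle point, so free motion turns into vibration: the entropy term alone comes to +11.1 kcal/mol. +9.7 kcal/mol is the median correction over 130 of the class's steps, and +8.3 kcal/mol to +11.2 kcal/mol holds four in five of them; the step told here lies inside that range. The rule to carry over: electronic barrier plus 9.7 kcal/mol gives the barrier in free energy, within 1.5 kcal/mol for at least four in five counted steps. The rule's answer for this step is 92.6 kcal/mol, the calculated barrier 91.4 kcal/mol; they part by 1.2 kcal/mol: inside the margin.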